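A methyl group and a hydrogen sit on the two carbons of the ring on the left, and a chlorine and a hydrogen sit on the two alkyne carbons of its partner: `C[c:7]1[n:4][n:1][cH:11][n:6][n:10]1.Cl[C:8]#[CH:5]>>C[C@:7]12[N:4]=[N:1][C@H:11]([N:6]=[N:10]1)[CH:5]=[C:8]2Cl`. The step drawn here, read from left to right, is a Diels-Alder reaction of an azine with an alkyne.

The azine is a methyl-substituted tetrazine, a ring of six atoms in which N4 and N1 link C7 to C11 on one side and N6 and N10 link them on the other. The alkyne is chloroacetylene, with C8 bearing the chlorine and C5 the hydrogen. The product is a bicycle with C7 and C11 as bridgeheads, joined by three bridges of two atoms each: N4 and N1, N6 and N10, C5 and C8. Two bonds form. The new bond C7-C8 links the carbon with the methyl group to the carbon with the chlorine, and the new bond C11-C5 links the two carbons that each bear a hydrogen. The drawing has no bond that breaks. C8-C5 drops to a double bond. N4-N1 rises to a double bond, and N10-N6 rises to a double bond. C7-N4 drops to a single bond, as do C7-N10, N1-C11 and N6-C11. In the product, C7 is bonded to the methyl carbon, N4, N10 and C8, and C11 to a hydrogen, N1, N6 and C5.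

Reaction energies are differences between the separate, relaxed molecules of the two sides; the geometries come from B3LYP-D3(BJ)/def2-SVP and stay the same at both levels; electronic energies in the gas phase are used throughout. This step's reaction energy is -42.0 kcal/mol at M06-2X/def2-TZVP and -45.1 kcal/mol at ωB97M-V/def2-TZVP, a shift of -3.1 kcal/mol. Over 182 counted steps of this class, the median shift is -3.1 kcal/mol and eight of ten fall between -4.0 kcal/mol and -2.2 kcal/mol; this step is among those counted and lies inside that span. On a further step of the class, take 3.1 kcal/mol off the value at M06-2X/def2-TZVP, and the result estimates that step's reaction energy at ωB97M-V/def2-TZVP, usually to within 0.9 kcal/mol (how far that span reaches from its median); what the margin covers is the shift's spread among the counted steps, not the error of either level. On this step -42.0 kcal/mol less 3.1 kcal/mol gives -45.1 kcal/mol, which is the value computed at ωB97M-V/def2-TZVP to the tenth; taken over unchanged, the value at M06-2X/def2-TZVP would lie 3.1 kcal/mol from the one at ωB97M-V/def2-TZVP.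

How often such an estimate holds was counted on some computed cases of the class; for further cases it may hold less often.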